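No bond has to be broken in `[F:9][C:4][F:1].CC(C)CC(C)(C)[C:8]#[CH:5]>>CC(C)CC(C)(C)[C:8]1=[CH:5][C:4]1([F:9])[F:1]`; the bonds to be made are C4-C5 and C4-C8.

As drawn, from left to right, this step is an addition of a singlet carbene to an alkyne (a cyclopropene forms).

One reactant, `[F:9][C:4][F:1]`, is difluorocarbene: its central atom C4 carries F9 and F1, and the drawing gives it no further bond and no formal charge. The other reactant, `[CH:5]#[C:8]C(C)(C)CC(C)C`, is a terminal alkyne with its triple bond between C5 and C8. C5 is the terminal carbon and carries one hydrogen. C8 carries a branched alkyl substituent. The carbon of that substituent attached to C8 bears two methyl groups and a methylene group, and the methylene group is joined to a carbon with two further methyl groups and one hydrogen. In the product, `CC(C)CC(C)(C)[C:8]1=[CH:5][C:4]1([F:9])[F:1]`, the atoms C4, C5 and C8 make up a three-membered ring. C4 has four single bonds there, to F9, F1, C5 and C8. C5-C8 is a double bond in this ring.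

The barriers told here are electronic energies, all at B3LYP-D3(BJ)/def2-SVP; each barrier stands above the separated molecules; no structure was relaxed in a solvent model: each such model acts on the gas-phase geometries as they are. In a conductor-like polarizable continuum model of acetonitrile this step's barrier is 5.2 kcal/mol; in the SMD (solvation model based on density) continuum model of acetonitrile it is 3.2 kcal/mol; that makes a shift of -2.0 kcal/mol. Looking at all 105 counted steps of this class, eight of ten shifts lie from -2.2 kcal/mol to -1.3 kcal/mol, around a median of -1.9 kcal/mol; this step is one of the counted; it lies within that span. Turning to a further step of this class, its barrier in the conductor-like model of acetonitrile less 1.9 kcal/mol stands for the one in the SMD model of acetonitrile, in most cases within 0.6 kcal/mol, the farthest that the span runs from its median; the margin is as wide as the shift scatters in the class and says nothing of a model's accuracy. On the present step 5.2 kcal/mol less 1.9 kcal/mol comes out at 3.3 kcal/mol; the barrier computed in the SMD model of acetonitrile is 3.2 kcal/mol, so that 0.1 kcal/mol lies between the two, inside the margin; the barrier in the conductor-like model of acetonitrile, left as it is, lies 2.0 kcal/mol from the value computed in the SMD model of acetonitrile.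

How often such an estimate holds was counted on some computed cases of the class; for further cases it may hold less often.

On the same geometries the more reliable ωB97M-V/def2-TZVP puts this step's gas-phase barrier 7.1 kcal/mol higher than B3LYP-D3(BJ)/def2-SVP does.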